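An isopropyl group on a positively charged nitrogen, an amino group on a negatively charged carbon: you can read both straight off the step on the board, `C[CH:1](C)[N+:6](C)(C)/C=[C-:7]/N>>C[CH:1](C)/[C:7](N)=C\[N:6](C)C`. In this step a carbon-carbon bond forms and a carbon-nitrogen bond breaks; the steps of its class, steps that start from one molecule, taken from a public data set and computed anew, all share this pattern of bonds between the same elements. Membership goes by the changing bonds and by which of them share an atom, not by what else the molecule bears; the largest member has 10 non-hydrogen atoms. Start with the reactant, `C[CH:1](C)[N+:6](C)(C)/C=[C-:7]/N`. What is N6? It is a nitrogen with four carbon neighbours and a formal positive charge: two methyl groups, the isopropyl group through C1, and one alkene carbon. What is C7? It is the other end of that alkene, a carbon with a formal negative charge, the amino group and no hydrogen. And C1? It is the isopropyl carbon that bears two methyl groups and one hydrogen. You see both formal charges in one molecule, and the molecule as a whole is neutral. N6 and C7 stand one atom apart, with the alkene carbon between them. Which bonds change? C1-N6 breaks and C1-C7 forms. Now read the product, `C[CH:1](C)/[C:7](N)=C\[N:6](C)C`. The new bond is C1-C7: C7 now bears the isopropyl group beside its amino group, N6 is a neutral nitrogen with two methyl groups and the alkene carbon, and the formal charges are gone. The geometries come from B3LYP-D3(BJ)/def2-SVP; the barriers, electronic energies in the gas phase, count from the minimum at the reactant end of the path. This step's barrier reads 30.6 kcal/mol at B3LYP-D3(BJ)/def2-SVP and 38.9 kcal/mol at ωB97M-V/def2-TZVP, a move by +8.3 kcal/mol. The class's own record, 155 steps computed alike: a median move of +0.3 kcal/mol, eight of ten from -5.1 kcal/mol to +6.3 kcal/mol: this step lies over the upper end of that span. A small median move, +0.3 kcal/mol: the allowance is what to mind; take the barrier at B3LYP-D3(BJ)/def2-SVP of a next step computed alike and add the median of its class; the barrier at ωB97M-V/def2-TZVP should lie within 6.0 kcal/mol of that: the sum lay that near in eight of ten or more of the steps counted. With nothing added this step's barriers at B3LYP-D3(BJ)/def2-SVP and at ωB97M-V/def2-TZVP lie 8.3 kcal/mol apart; with the median added the sum reads 30.9 kcal/mol and misses by 8.0 kcal/mol: outside the allowance. The 155 steps counted include this step.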